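`Clc1ccccc1[C:4]#[N+:7][O-:2].C[C:6]#[C:5]C>>C[c:6]1[c:4](-c2ccccc2Cl)[n:7][o:2][c:5]1C`

`CC(C)[C:4]#[N+:7][O-:2].C[C:6]#[C:5]C>>CC(C)[c:4]1[n:7][o:2][c:5](C)[c:6]1C`

Each of the two reactions drawn here, read from left to right, is a 1,3-dipolar cycloaddition of a nitrile oxide to an alkyne.

The one change between the two structures is the group on C4: a 2-chlorophenyl group in the 2-chlorophenyl member, an isopropyl group in the isopropyl member. In the 2-chlorophenyl member, C4 is bonded to a carbon of a benzene ring, and the chlorine stands on the neighbouring ring carbon. In the isopropyl member, C4 is bonded to a carbon that carries two methyl groups. Each nitrile oxide contains the chain C4, N7, O2, drawn with a triple bond C4-N7, a formal positive charge on N7 and a formal negative charge on O2. The alkyne is one and the same molecule in both reactions: C5 and C6 are joined by a triple bond, and each carries one methyl group. Two bonds form, C4-C6 and O2-C5, and none is drawn as breaking. The changed group therefore sits directly on an atom that receives a new bond. Each product is an isoxazole, a neutral ring of five atoms, O2, N7, C4, C6 and C5, with a methyl group on each of C5 and C6. C4-N7 and C6-C5, triple bonds in the reactants, stand in that ring as ring bonds.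

The numbers compared are electronic energies at B3LYP-D3(BJ)/def2-SVP; the geometries come from the gas phase for both media; gaps of 1.0 kcal/mol or less are left uncalled; for either member a barrier is the height above the separated molecules.

In the gas phase the calculation gives 12.3 kcal/mol for the 2-chlorophenyl member and 13.0 kcal/mol for the isopropyl member; with 0.7 kcal/mol between the two, the barriers are too close to call.

The 2-chlorophenyl member comes to a barrier of 13.9 kcal/mol in a conductor-like polarizable continuum model of acetonitrile, the isopropyl member to one of 15.0 kcal/mol: the two lie 1.1 kcal/mol apart, and the 2-chlorophenyl member has the lower barrier.

The barriers move by +1.6 kcal/mol for the 2-chlorophenyl member and by +2.0 kcal/mol for the isopropyl member between the gas phase and the conductor-like model of acetonitrile; the gap, the isopropyl member's barrier less the 2-chlorophenyl member's, goes from +0.7 kcal/mol to +1.1 kcal/mol: a move of 0.4 kcal/mol.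

Over 244 counted pairs, made of 171 reactions of this class, the median size of a barrier's move is 2.0 kcal/mol, that of a gap's move 0.4 kcal/mol; 0.9 kcal/mol or less is the move of eight gaps in ten; taken over the 130 pairs whose gap is called in the gas phase: the same order in the conductor-like model of acetonitrile in 107, the other order in none, too close to call in 23; this pair is among those counted.

Should a further pair of this class come up, the gap in the conductor-like model of acetonitrile is usually found within 0.9 kcal/mol of the gap in the gas phase; against a gap's 0.4 kcal/mol, a barrier's own median move is 2.0 kcal/mol: twice as much or more; the 0.9 kcal/mol comes from the spread of the gaps' moves and says nothing of the error of the continuum model.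

For this pair the gap's move is 0.4 kcal/mol: within the 0.9 kcal/mol that covers eight cases of ten; too close to call in the gas phase, the pair's order is called in the conductor-like model of acetonitrile: the 2-chlorophenyl member has the lower barrier.

How often such an estimate holds was counted on some computed cases of the class; for further cases it may hold less often.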